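`C/C=[C:6](/N)[CH2:7][C:4](N)=[O:3]`

C6-O3 forms and C6-C7 breaks: that is what has to happen for `C/C=[C:6](/N)[CH2:7][C:4](N)=[O:3]` to become `C/C=[C:6](/N)[O:3][C:4](N)=[CH2:7]`. In the starting structure C7 is the methylene carbon between C6 and C4, and O3 is the carbonyl oxygen on C4. In the product O3 links C6 to C4, and C7 is a terminal methylene end. Along the way C4-C7 rises to a double bond, and C4-O3 drops to a single bond. At the saddle point the reacting atoms C6, C7, C4 and O3 form a ring of four atoms.

What has to be known before any height is quoted? The convention has to be fixed, and here barriers are counted from the minimum at the reactant end of the path; unless something else is named they are given in electronic energy, in the gas phase, at B3LYP-D3(BJ)/def2-SVP. The saddle point and the minima on both sides were optimised at that level; every other level named below is a single point on those structures.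

How high is the climb at the geometry's own level? The calculation finds a barrier in electronic energy above the minimum at the reactant end of the path at B3LYP-D3(BJ)/def2-SVP in the gas phase that comes to 82.8 kcal/mol. Where does the path end? The product minimum corresponds to a reaction energy in electronic energy between the minima at the two ends of the path at B3LYP-D3(BJ)/def2-SVP in the gas phase that comes to 33.8 kcal/mol.

What remains of these numbers at the related level with the same basis set? There the step has a barrier in electronic energy above the minimum at the reactant end of the path at B3LYP/def2-SVP//B3LYP-D3(BJ)/def2-SVP in the gas phase that comes to 83.3 kcal/mol. Set against the starting value, in electronic energy in the gas phase, the change from B3LYP-D3(BJ)/def2-SVP to B3LYP/def2-SVP//B3LYP-D3(BJ)/def2-SVP moves the barrier, counted from the minimum at the reactant end of the path, by 0.6 kcal/mol, which counts as about the same. Between the two ends stands a reaction energy in electronic energy between the minima at the two ends of the path at B3LYP/def2-SVP//B3LYP-D3(BJ)/def2-SVP in the gas phase that comes to 33.6 kcal/mol.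

Next in line is a level with another basis set. It yields a barrier in electronic energy above the minimum at the reactant end of the path at M06-2X/def2-TZVP//B3LYP-D3(BJ)/def2-SVP in the gas phase that comes to 86.0 kcal/mol, and in electronic energy in the gas phase, the change from B3LYP-D3(BJ)/def2-SVP to M06-2X/def2-TZVP//B3LYP-D3(BJ)/def2-SVP raises the barrier, counted from the minimum at the reactant end of the path, by 3.3 kcal/mol. For the two minima it returns a reaction energy in electronic energy between the minima at the two ends of the path at M06-2X/def2-TZVP//B3LYP-D3(BJ)/def2-SVP in the gas phase that comes to 30.3 kcal/mol.

What does the remaining level say? Its single points come to a barrier in electronic energy above the minimum at the reactant end of the path at ωB97M-V/def2-TZVP//B3LYP-D3(BJ)/def2-SVP in the gas phase that comes to 85.0 kcal/mol, beside a reaction energy in electronic energy between the minima at the two ends of the path at ωB97M-V/def2-TZVP//B3LYP-D3(BJ)/def2-SVP in the gas phase that comes to 32.3 kcal/mol. As for the difference, in electronic energy in the gas phase, the change from B3LYP-D3(BJ)/def2-SVP to ωB97M-V/def2-TZVP//B3LYP-D3(BJ)/def2-SVP raises the barrier, counted from the minimum at the reactant end of the path, by 2.2 kcal/mol.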